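`CC(C)O[C:7]1=[C:5](C)[C@H:8]2CC[C@@H:2]1[C:9]2=[O:6]`

You have two bonds to break, C2-C9 and C8-C9, and no new bond between atoms that were apart: `CC(C)O[C:7]1=[C:5](C)[C@H:8]2CC[C@@H:2]1[C:9]2=[O:6]>>CC(C)O[C:7]1=[CH:2]CC[CH:8]=[C:5]1C.[C-:9]#[O+:6]`. As drawn, from left to right, this step is a cheletropic loss of carbon monoxide from a cyclic ketone to a diene. Look at the left side. C9 carries O6 and bridges C2 and C8. The isopropoxy group stays on C7 and the methyl group stays on C5. Across the ring, C2-C7 rises to a double bond, C5-C8 rises to a double bond, and C7-C5 drops to a single bond, while in the departing carbon monoxide C9-O6 rises to a triple bond.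

How high is the saddle point between these two sides? And when you quote that height, what exactly are you quoting? Let us fix the convention: here the level is ωB97M-V/def2-TZVP//B3LYP-D3(BJ)/def2-SVP in the gas phase, energies are told in electronic energy and a barrier is measured from the reactant at its lowest located minimum, save where something else is named. What is the starting figure? For the bare electronic energy, the calculation gives a 38.2 kcal/mol barrier at ωB97M-V/def2-TZVP//B3LYP-D3(BJ)/def2-SVP in the gas phase, in electronic energy, above the reactant at its lowest located minimum.

Now walk through the kinds of energy, one at a time. What happens with zero-point energy? Counted in, it gives a 35.7 kcal/mol barrier at ωB97M-V/def2-TZVP//B3LYP-D3(BJ)/def2-SVP in the gas phase, in electronic energy with zero-point energy, above the reactant at its lowest located minimum. Next comes enthalpy, with a 36.2 kcal/mol barrier at ωB97M-V/def2-TZVP//B3LYP-D3(BJ)/def2-SVP in the gas phase, in enthalpy, above the reactant at its lowest located minimum. The harmonic treatment of free energy gives a 35.2 kcal/mol barrier at ωB97M-V/def2-TZVP//B3LYP-D3(BJ)/def2-SVP in the gas phase, in free energy (harmonic, 1 atm), above the reactant at its lowest located minimum.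

One more choice sits inside free energy. The treatment of low modes after Grimme gives each vibration an entropy between that of a harmonic oscillator and that of a free rotor, the softer the vibration the closer to the rotor, while zero-point energy and enthalpy stay harmonic. With that treatment you have a 35.3 kcal/mol barrier at ωB97M-V/def2-TZVP//B3LYP-D3(BJ)/def2-SVP in the gas phase, in free energy (low modes after Grimme, 1 atm), above the reactant at its lowest located minimum.

What about the standard state? Switch it, and the harmonic treatment gives a 35.2 kcal/mol barrier at ωB97M-V/def2-TZVP//B3LYP-D3(BJ)/def2-SVP in the gas phase, in free energy (harmonic, 1 M), above the reactant at its lowest located minimum. The treatment after Grimme gives a 35.3 kcal/mol barrier at ωB97M-V/def2-TZVP//B3LYP-D3(BJ)/def2-SVP in the gas phase, in free energy (low modes after Grimme, 1 M), above the reactant at its lowest located minimum.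

Now keep the geometries and change the level. On the geometries optimised at B3LYP-D3(BJ)/def2-SVP, the saddle point's and those of the minima on both sides, the barrier in electronic energy above the reactant at its lowest located minimum in the gas phase comes to 34.2 kcal/mol at B3LYP-D3(BJ)/def2-SVP, 40.9 kcal/mol at PBE0-D3(BJ)/def2-SVP, 38.6 kcal/mol at PBE0-D3(BJ)/def2-TZVP and 38.2 kcal/mol at ωB97M-V/def2-TZVP. How does each shift look against the level of the geometries themselves? On one side, with B3LYP-D3(BJ)/def2-SVP as the reference, PBE0-D3(BJ)/def2-SVP//B3LYP-D3(BJ)/def2-SVP gives a barrier, counted from the reactant at its lowest located minimum, that is 6.7 kcal/mol higher, in electronic energy in the gas phase. On the other, with B3LYP-D3(BJ)/def2-SVP as the reference, PBE0-D3(BJ)/def2-TZVP//B3LYP-D3(BJ)/def2-SVP gives a barrier, counted from the reactant at its lowest located minimum, that is 4.4 kcal/mol higher, in electronic energy in the gas phase.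

Where does the step lead? The step has a reaction energy of 5.8 kcal/mol at B3LYP-D3(BJ)/def2-SVP in the gas phase, in electronic energy, between the minima at the two ends of the path. It also has a reaction energy of 4.1 kcal/mol at ωB97M-V/def2-TZVP//B3LYP-D3(BJ)/def2-SVP in the gas phase, in electronic energy, between the minima at the two ends of the path.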